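The bonds to be made and broken in `COC(OC)[S@@:3](=[O:2])[S:8][CH2:1]c1ccccc1>>COC(OC)[S:3][OH:2].c1ccc([CH:1]=[S:8])cc1` are H1-O2, which forms, and H1-C1 and S8-S3, which break. As drawn, from left to right, this step is a syn elimination of a thiosulfinate over five centres, giving a thiocarbonyl compound and a sulfenic acid. The reactant, `COC(OC)[S@@:3](=[O:2])[S:8][CH2:1]c1ccccc1`, holds two sulfur atoms joined to each other. S3 bears O2 through a drawn double bond, S8 through a single bond, and a dimethoxymethyl group through that group's central carbon, and the drawing specifies the configuration at S3. The central carbon of the dimethoxymethyl group carries two methoxy groups and one hydrogen. S8 has two neighbours, S3 and C1. C1 is a methylene carbon carrying a phenyl ring, S8, H1 and one further hydrogen. Read along the drawn bonds, O2, S3, S8, C1 and H1 make an open chain of five atoms, with O2 at one end and H1 at the other. No atom in the reactant or in either product carries a formal charge. One molecule gives two. The sulfenic acid `COC(OC)[S:3][OH:2]` has S3 bearing the dimethoxymethyl group and O2, now through a single bond, and O2 bearing the former H1; the drawing specifies no configuration at S3 here. In the thiocarbonyl compound `[S:8]=[CH:1]c1ccccc1`, C1-S8 rises to a double bond, and C1 bears the phenyl ring and one hydrogen. B3LYP-D3(BJ)/def2-SVP for energies, geometries and harmonic frequencies alike, an ideal gas at 298.15 K and 1 atm; in this class one molecule passes through the saddle point, and barriers count from the reactant at its lowest located minimum. The Gibbs free energy of activation is the electronic barrier plus the changes in zero-point energy and thermal enthalpy, plus the entropy term, which is minus the temperature times the change in entropy. This step shows 17.3 kcal/mol as electronic barrier and 13.8 kcal/mol in free energy, hence a correction of -3.5 kcal/mol. Over 96 counted steps of the class: a median correction of -3.2 kcal/mol, -4.1 kcal/mol to -2.8 kcal/mol for four in five; this step's correction lies inside that range. Expect a further step's barrier in free energy to be its electronic barrier less 3.2 kcal/mol, with a margin of 0.9 kcal/mol, as in at least four of five counted steps of the class. What the median correction gives here, 14.1 kcal/mol, misses the computed 13.8 kcal/mol by 0.3 kcal/mol: inside the margin. Oxidised sulfur needs a larger basis than def2-SVP. With the geometries unchanged, a better level, ωB97M-V/def2-TZVP, gives this step an electronic barrier of 29.9 kcal/mol.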